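What happens in `C/[CH:7]=[N:8]/O.C[CH2:1][CH2:4][NH2:5]>>[NH:5]=[CH2:4].C[CH:7]([NH:8]O)[CH2:1]C`, and how high is its barrier?

Two bonds have to form, C1-C7 and H5-N8, and two have to break, C4-C1 and N5-H5. Its class: steps of two public data sets, computed anew, in which bonds between the same elements form, break and change their order in the same pattern.

Let us take the two molecules in turn. The one on the left is the oxime of acetaldehyde. Its C7 carries a methyl group and one hydrogen and is double-bonded to N8, and N8 carries a hydroxyl group. The other molecule is propylamine, a straight chain of three carbons with an amino group at one end. In that chain, C4 bears N5 and two hydrogens, and C1 is the middle carbon, with two hydrogens and the terminal methyl group. N5 bears two hydrogens, and one of these is H5. Neither molecule carries a formal charge.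

The amine chain is severed where C4-C1 breaks, and C1 takes its methyl group over to C7 as C1-C7 forms. H5 leaves N5, and H5-N8 is the new bond to hydrogen. In the same step, C4-N5 rises to a double bond and C7-N8 drops to a single bond. The hydroxyl group stays on N8, and none of its bonds changes. At the saddle point the reacting atoms form a ring of six atoms, running C1, C7, N8, H5, N5, C4.

Two molecules come out of the step. One is methanimine, in which C4 keeps its two hydrogens and N5 keeps one. The other is a hydroxylamine with a four-carbon chain branched at C7, where C7 now bears C1, and N8 now bears the former H5.

Geometries from B3LYP-D3(BJ)/def2-SVP; on them electronic energies in the gas phase, barriers from the separated molecules. 82.5 kcal/mol at M06-2X/def2-TZVP, 84.3 kcal/mol at ωB97M-V/def2-TZVP: this step's barrier moves by +1.8 kcal/mol between the two. In its class, 88 steps computed alike, the same change comes to +1.9 kcal/mol in the median and to between +0.4 kcal/mol and +2.6 kcal/mol in eight of ten: this step lies inside that span. A next step of this class computed alike: its barrier at M06-2X/def2-TZVP plus the class's median, give or take 1.5 kcal/mol, is what to expect at ωB97M-V/def2-TZVP: it held in eight of ten or more of these steps. On this step itself 82.5 kcal/mol with the median added gives 84.4 kcal/mol, 0.1 kcal/mol from the 84.3 kcal/mol at ωB97M-V/def2-TZVP: within that allowance; taken as it is, the barrier at M06-2X/def2-TZVP misses that at ωB97M-V/def2-TZVP by 1.8 kcal/mol; this step is itself among the 88 steps counted.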